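Study note, starting with what the forecaster could see: the structures, the bonds that change, the level and the medium, and none of the calculated numbers. The structures are these: `CCC[C:3](CCC)([SiH3:5])[C:1]#[N:9]>>CCC[C:3](CCC)=[C:1]=[N:9][SiH3:5]`. On the left, C3 carries two propyl groups, a silyl group with silicon Si5, and the cyano carbon C1, and C1 is tied to N9 by a triple bond. On the right, Si5 sits on N9, and the chain runs from C3 through C1 to N9 with two double bonds. So the Si5-C3 bond breaks, the Si5-N9 bond forms, and C3-C1 rises to a double bond. C1-N9 is drawn triple on the left and double on the right. The step drawn here, read from left to right, is a 1,3 shift of silicon from carbon to nitrogen in alpha-silyl nitriles.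

Now the forecaster's line of thought. The forecaster pictured Si5 bridging C3 and N9 at the transition state. It reasoned that silicon tolerated hypervalent bonding well, so the bridge should carry no exorbitant cost. The forecaster argued that a still-forming Si5-N9 bond would only partly repay the loss of the Si5-C3 bond. The two propyl groups on C3 should help as well, through alkyl substitution at the new cumulated unit. The forecaster judged the barrier from that balance of costs. The breaking Si5-C3 bond should be stretched well beyond a normal single bond. The forecaster reasoned that silicon-nitrogen bonds were intrinsically shorter than silicon-carbon bonds, so the forming Si5-N9 bond should be the shorter of the pair. The forecaster thought the bridging silicon would keep the arrangement close to symmetric, and it concluded that the transition state would be central.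

On to the calculation. The saddle point of this step has a single imaginary frequency of 463i cm-1, and the path has a single stage.

How high is the climb? Convention first, for my later self: energies are given in electronic energy at PBE0-D3(BJ)/def2-TZVP//B3LYP-D3(BJ)/def2-SVP in the gas phase and a barrier is counted from the minimum at the reactant end of the path, unless something else is named. One set of structures, the saddle point and the minima on both sides as optimised at B3LYP-D3(BJ)/def2-SVP, gives a barrier in electronic energy above the minimum at the reactant end of the path in the gas phase of 51.3 kcal/mol at B3LYP-D3(BJ)/def2-SVP, 50.6 kcal/mol at B3LYP/6-31G(d), 49.4 kcal/mol at PBE0-D3(BJ)/def2-SVP, 53.9 kcal/mol at ωB97X-D/6-311+G(d,p) and 46.7 kcal/mol at PBE0-D3(BJ)/def2-TZVP. The blind forecast of 34.0 kcal/mol for the barrier in electronic energy above the minimum at the reactant end of the path at PBE0-D3(BJ)/def2-TZVP//B3LYP-D3(BJ)/def2-SVP in the gas phase came out 12.7 kcal/mol too low. For the step as a whole, the calculation has a 5.4 kcal/mol reaction energy in electronic energy between the minima at the two ends of the path at PBE0-D3(BJ)/def2-TZVP//B3LYP-D3(BJ)/def2-SVP in the gas phase.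

Next, the two bonds on silicon. The breaking bond starts with Si5-C3 measuring 1.94 Å at the reactant end of the path and reaches Si5-C3 measuring 2.43 Å at the transition state. The forecast of 2.35 Å for Si5-C3 came out 0.08 Å too short, which counts as a hit. The forming bond shows Si5-N9 measuring 1.76 Å at the product end of the path, and the saddle point has Si5-N9 measuring 2.17 Å at the transition state. The forecast of 2.10 Å for Si5-N9 came out 0.07 Å too short, which counts as a hit.

Lengths are one view of the saddle point, and electron bookkeeping is another. Its convention goes here: bond orders are Wiberg bond orders in the IAO basis and charges are IAO charges, at B3LYP-D3(BJ)/def2-SVP. Around the cyano unit, the saddle point has C3-C1 with a bond order of 1.30 at the transition state and C1-N9 with a bond order of 2.26. On silicon, the optimised structures give Si5 with a charge of 0.61 e at the reactant end of the path, then Si5 with a charge of 0.82 e at the transition state. On nitrogen, there is N9 with a charge of -0.25 e at the reactant end of the path, then N9 with a charge of -0.38 e at the transition state. On the carbon that loses silicon, the pair is C3 with a charge of -0.23 e at the reactant end of the path, then C3 with a charge of -0.18 e at the transition state.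

The motion across the barrier comes next. Si5-N9 makes up 60% of the stretching of the two forming and breaking bonds in the imaginary mode, and Si5-C3 makes up 40% of the stretching of the two forming and breaking bonds in the imaginary mode.

Last question: how far have the two bonds on silicon come at the saddle point? The computed structure has Si5-N9 with a bond order of 0.25 at the transition state and Si5-C3 with a bond order of 0.24. Si5-N9 has made 27% of its change in bond order, and Si5-C3 has made 74% of its change in bond order. On average the two forming and breaking bonds stand at 50% of their change in bond order, and the saddle point comes with a synchronicity of 0.53 at the transition state. At the transition state, Si5-N9 is less advanced than Si5-C3. The blind forecast that the transition state would be central holds: the saddle point is central.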